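I start at the reactant end, with every bond still as drawn: `[H]/[C-:8]=[N+:5](/O)[C:2](C)(C)N`. I read off what is attached to what. N5 carries a formal positive charge. It holds a hydroxyl group, a double bond to C8 and a single bond to C2. C8 carries the formal negative charge and one hydrogen. C2 is a carbon with four substituents: two methyl groups, an amino group and N5.

Now the product: `C[C:2](C)(N)/[CH:8]=[N:5]\O`. C2 keeps its two methyl groups and its amino group. Its fourth partner is now C8. N5 keeps the hydroxyl group and the double bond to C8, and both formal charges are gone. I commit to the bookkeeping. C2-N5 breaks. C2-C8 forms. The carbon group moves from the nitrogen to the neighbouring carbon.

That leaves me three questions. Do the two bonds change in one motion or one after the other? Where along the way does the top of the barrier sit? How high is it?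

Before I quote any bond measure I fix the meaning: the bond orders are of Wiberg's kind, in the IAO basis and the charges are IAO charges. Before any energy I fix the convention too: what follows is electronic energy at B3LYP-D3(BJ)/def2-SVP in the gas phase wherever nothing else is named, with each barrier counted from the minimum at the reactant end of the path.

I walk forward along the path. The thing to watch is C2, and how it stands toward each of its two possible partners. I pick a point on the way up and look at both distances there. In the calculation, 24% into the stretch of the path in which the bonds change, the electronic energy at B3LYP-D3(BJ)/def2-SVP in the gas phase stands at 30.0 kcal/mol above the minimum at the reactant end of the path; C2-C8 is 2.82 Å long (bond order 0.11), C2-N5 is 2.07 Å long (0.43).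

I keep both bond orders of that point in view and move on. The next thing to look for is the summit. Where is it? The computed path says that the transition state lies at 51% of the stretch of the path in which the bonds change.

How high is that summit? The path's own answer is a barrier in electronic energy above the minimum at the reactant end of the path at B3LYP-D3(BJ)/def2-SVP in the gas phase that comes to 43.4 kcal/mol. A single-point energy on the same geometries yields a barrier in electronic energy above the minimum at the reactant end of the path at ωB97M-V/def2-TZVP//B3LYP-D3(BJ)/def2-SVP in the gas phase that comes to 45.4 kcal/mol.

Now I go past the top. What I want to see is where C2 ends up, and how its contacts to N5 and C8 look near the product end. I take a point close to the end of the stretch. There, 99% into the stretch of the path in which the bonds change, the electronic energy at B3LYP-D3(BJ)/def2-SVP in the gas phase stands at 11.6 kcal/mol below the minimum at the reactant end of the path; C2-C8 is 1.77 Å long (bond order 0.86), C2-N5 is 2.67 Å long (0.03).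

Two of my questions are answered. One remains, the one on sequence. I have two bonds on one migrating carbon, and I want the verdict from the whole path and its bond orders. As for the sequence, along the path C2-N5 changes before C2-C8.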